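On seeing the structures, the forecaster thought straight away of the ester group on the azide. The step as drawn is `COC(=O)[N:6]=[N+:2]=[N-:7].C/[CH:9]=[CH:4]/C1CCC1>>COC(=O)[N:6]1[N:2]=[N:7][C@@H:4](C2CCC2)[C@@H:9]1C`. As drawn, from left to right, this step is a 1,3-dipolar cycloaddition of an azide to an alkene. In this pair, partner A is `COC(=O)[N:6]=[N+:2]=[N-:7]`, which bears N2, N6 and N7, and partner B is `C/[CH:9]=[CH:4]/C1CCC1`, which bears C4 and C9. N6 carries the ester group and N7 is the bare end of the azide. C4 carries the cyclobutyl ring and C9 carries the methyl group. N6-C9 and N7-C4 are the two bonds that form, and the C9-C4 and N6-N2 double bonds drop to single bonds. N6, N2, N7, C4 and C9 make up the new five-membered ring.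

The forecaster reasoned that the ester would make the azide electron-poor and lower its empty orbital. The alkene, with only alkyl groups on it, should then feed its filled orbital into that empty orbital. The forecaster mistakenly judged that this empty orbital would be concentrated on N6, though in an azide it is larger on the bare end, N7. On the forecaster's premise, N6-C9 should be the more advanced bond at the transition state, and N7-C4 should trail it. The forecaster also reasoned that the cyclobutyl ring on C4 would keep N7 farther away. That should give a clearly uneven transition state, with N6-C9 the shorter forming bond and N7-C4 the longer one.

For the climb, the forecaster argued that an unactivated alkene should react sluggishly with an azide. It reasoned that the acyl group on the azide should improve the orbital match. The forecaster expected a strongly exothermic step, and it reasoned that this should pull the transition state toward the reactants. It judged that the forming bonds would by then be short enough to call the transition state central.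

How many stages does the path take? The path runs in one stage, and the transition state has a single imaginary frequency of 309i cm-1. The optimised structure has an N6-C9 distance of 2.21 Å at the transition state. The forecast of 2.05 Å for N6-C9 came out 0.16 Å too short. The other new bond shows an N7-C4 distance of 2.17 Å. The forecast of 2.35 Å for N7-C4 came out 0.18 Å too long. Set side by side, N6-C9 at the transition state, 2.21 Å, is longer than N7-C4, 2.17 Å. For scale, the finished ring has an N6-C9 distance of 1.47 Å at the product end of the path and an N7-C4 distance of 1.49 Å.

Now the height of the climb. Throughout, unless something else is named, barriers are counted from the complex of the two partners and given in electronic energy, in the gas phase, at ωB97M-V/def2-TZVP//B3LYP-D3(BJ)/def2-SVP. One figure to start with is a barrier of 12.7 kcal/mol above the separated molecules, in electronic energy at B3LYP-D3(BJ)/def2-SVP in the gas phase. The reference figure for this step is a barrier of 22.8 kcal/mol above the complex of the two partners, in electronic energy at ωB97M-V/def2-TZVP//B3LYP-D3(BJ)/def2-SVP in the gas phase. The blind forecast of 20.0 kcal/mol for the barrier in electronic energy above the complex of the two partners at ωB97M-V/def2-TZVP//B3LYP-D3(BJ)/def2-SVP in the gas phase came out 2.8 kcal/mol too low.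

What does it cost to bend the two molecules into shape? The electronic distortion energy of partner A at B3LYP-D3(BJ)/def2-SVP in the gas phase, 24.2 kcal/mol, is larger than that of partner B, 7.0 kcal/mol. Against that bill stands an electronic interaction energy of -18.4 kcal/mol between the two distorted partners at the transition state at B3LYP-D3(BJ)/def2-SVP in the gas phase. Past the top of the climb comes a -31.2 kcal/mol reaction energy between the minima at the two ends of the path, in electronic energy at ωB97M-V/def2-TZVP//B3LYP-D3(BJ)/def2-SVP in the gas phase.

That leaves the look of the transition state. Here, by bond order is meant the Wiberg bond order in the IAO basis, by charge the IAO charge, at B3LYP-D3(BJ)/def2-SVP. The azide and alkene frameworks show N6-N2 with a bond order of 1.34 at the transition state, N2-N7 with a bond order of 2.14 and C9-C4 with a bond order of 1.52. The new bonds show N6-C9 with a bond order of 0.27 and N7-C4 with a bond order of 0.34. N6-C9 has covered 29% of the way to its product bond order, and N7-C4 has covered 35% of the way to its product bond order. By this measure, the forecast that N6-C9 would be the more advanced bond does not hold. On average the two forming bonds stand at 32% of their change in bond order, with a synchronicity of 0.90 at the transition state. The blind forecast that the transition state would be central does not hold: the transition state is early.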